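Student: What does it take for the radical carbon on this aromatic ring to close onto the allyl group?

Tutor: How high is the barrier to that closure? Let us begin with the reaction as drawn: `C[C@](O)(CS(=O)(=O)c1ccc(C(F)(F)F)cc1)C(=O)N(C[CH:1]=[CH2:5])c1ccc([S@OH10](F)(F)(F)(F)F)c[c:6]1>>C[C@](O)(CS(=O)(=O)c1ccc(C(F)(F)F)cc1)C(=O)N1C[C@@H:1]([CH2:5])[c:6]2cc([S@OH10](F)(F)(F)(F)F)ccc21`

The change drawn is an attack of an aryl radical on an allyl group that makes a five-membered ring.

Read the left side with care. C6 is the radical carbon of the aromatic ring, and it sits next to the ring carbon that bears the amide nitrogen. That nitrogen also carries the allyl group, whose double bond joins C1 to C5. On the same aromatic ring, the pentafluorosulfanyl group stands para to the nitrogen. The amide carbonyl carries a carbon bearing a methyl group, a hydroxyl group and a methylene linked to a sulfonyl group, whose own aryl ring holds a trifluoromethyl group.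

Now the right side. The product has a five-membered ring fused to the aromatic ring. One bond forms, C1-C6. C5-C1 falls to a single bond, and C5 is a methylene radical attached to C1.

So two questions are open. How long is the forming bond at the saddle point? And how does the double bond look there, beside the reactant and the product?

The forming bond shows a C1-C6 distance of 2.33 Å at the saddle, against C1-C6 at 1.52 Å at the product end. The allyl bond shows a C5-C1 separation of 1.32 Å at the reactant end, C5-C1 at 1.34 Å in the transition state and C5-C1 at 1.49 Å at the product end.

Now to your question of height: the zero is the minimum on the reactant side, in gas-phase electronic energy. The source of energies and geometries is OrbMol v2, a neural network potential. The closure has a 4.2 kcal/mol barrier. The path began from one initial conformer.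

And where does the product lie in energy? This step has a reaction energy of -37.2 kcal/mol, from one end of the path to the other. The potential imitates ωB97M-V in def2-TZVPD.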